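`[H]/N=[CH:9]/[C:6](=C)C.O[OH:4]`

Begin with the ring of four reacting atoms at the saddle point, C6, C9, O4 and H4, and read them off the reaction as drawn: `[H]/N=[CH:9]/[C:6](=C)C.O[OH:4]>>C=[CH:6]C.[H]/N=[CH:9]/[O:4]O`. A carbon-hydrogen bond forms, a carbon-oxygen bond forms, a carbon-carbon bond breaks and a hydrogen-oxygen bond breaks: this pattern the step shares with the other members of its class, steps that start from two molecules, all from a public data set, all recomputed at one level. Membership goes by the changing bonds and by which of them share an atom, not by what else the molecules bear; the largest member has 10 non-hydrogen atoms.

What are the two molecules you start from? One is an imine, `[H]/N=[CH:9]/[C:6](=C)C`, and the other is hydrogen peroxide, `O[OH:4]`. Take the imine carbon C9: it carries one hydrogen and a double bond to a nitrogen that has a hydrogen of its own, and its remaining bond goes to C6. And what does C6 carry? A methyl group and a methylene end, the latter joined by a double bond. In the peroxide, O4 carries H4 and is joined to the second oxygen, which bears a hydrogen of its own.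

Which bonds change? Two bonds break: C6-C9, the single bond between the two carbons, and O4-H4 in the peroxide. Two bonds form between the partners: C6-H4 and C9-O4. What do you get? One product is propene, `C=[CH:6]C`, in which C6 now bears the former H4. The other is `[H]/N=[CH:9]/[O:4]O`, in which C9 now bears the peroxide oxygen O4.

The two barriers are taken from the separated molecules; one level serves throughout, B3LYP-D3(BJ)/def2-SVP in the gas phase, for geometries and harmonic frequencies too; in this class two molecules meet at the saddle point. Zero-point energy is what a molecule's vibrations keep at absolute zero; a barrier takes in its change from starting point to saddle point. -3.0 kcal/mol: that is the correction of this step, whose barrier is 69.3 kcal/mol in electronic energy and 66.3 kcal/mol with zero-point energy. 66 steps counted for the class: a median correction of -3.2 kcal/mol, four in five between -4.1 kcal/mol and -1.3 kcal/mol; this step's correction lies inside that range. With 3.2 kcal/mol taken off, the electronic barrier met the barrier with zero-point energy within 1.9 kcal/mol in at least four of five counted steps; the same serves for a further step of the class. Checked on this step itself: 66.1 kcal/mol from the rule, 66.3 kcal/mol from the calculation, a distance of 0.2 kcal/mol, inside the margin.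

How often such an estimate holds was counted on some computed cases of the class; for further cases it may hold less often.

On the same geometries the more reliable ωB97M-V/def2-TZVP gives this step an electronic barrier of 77.6 kcal/mol.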